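`N#Cc1ccc([C:9]2=[C:1](C(F)(F)F)[CH2:4][S:5](=O)(=O)[CH2:3]2)cc1`

The bonds that have to break are C4-S5 and C3-S5, in `N#Cc1ccc([C:9]2=[C:1](C(F)(F)F)[CH2:4][S:5](=O)(=O)[CH2:3]2)cc1>>N#Cc1ccc([C:9]([C:1](C(F)(F)F)=[CH2:4])=[CH2:3])cc1.O=[S:5]=O`. As drawn, from left to right, this step is a cheletropic loss of sulfur dioxide from a 3-sulfolene to a diene.

On the left stands a single molecule with a five-membered ring of four carbons and one sulfur. The sulfur is S5, which carries two oxygens, each drawn with a double bond, and which is tied into the ring through C4 and C3. Those two carbons are methylene groups, each with two hydrogens and nothing else beyond its two ring bonds. The ring's one carbon-carbon double bond lies between C9 and C1. C9 bears a benzene ring with a cyano group para to the point of attachment, and C1 bears a trifluoromethyl group.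

The right side holds two separate molecules. One is the open-chain diene, a row of four carbons running C4, C1, C9, C3, with a methylene end at C4 and another at C3. The other is sulfur dioxide, which is S5 and its two oxygens with no carbon partner left. No two atoms that were apart on the left are bonded on the right. The new double bonds of the diene come from bonds already present: C4-C1 rises to a double bond, and C9-C3 rises to a double bond. C1-C9 drops to a single bond.

Only the level of the energy changes: the geometries are those of B3LYP-D3(BJ)/def2-SVP; electronic energies in the gas phase are used throughout; reaction energies are differences between the separate, relaxed molecules of the two sides. For this step the calculation gives a reaction energy of 14.3 kcal/mol at M06-2X/def2-TZVP and of 15.5 kcal/mol at ωB97M-V/def2-TZVP: the reaction energy shifts by +1.2 kcal/mol. Among the 493 steps counted for this class, the shift has a median of +0.8 kcal/mol, eight of ten from +0.4 kcal/mol to +1.5 kcal/mol; among those counted, this step lies inside that span. For a further step of this class, add 0.8 kcal/mol to its reaction energy at M06-2X/def2-TZVP to estimate the one at ωB97M-V/def2-TZVP, usually to within 0.7 kcal/mol (how far the span above reaches from its median); what the margin covers is the shift's spread among the counted steps, not the error of either level. On this step: 14.3 kcal/mol plus 0.8 kcal/mol gives 15.1 kcal/mol; the calculation at ωB97M-V/def2-TZVP has 15.5 kcal/mol; the difference, 0.4 kcal/mol, is inside the margin.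

How often such an estimate holds was counted on some computed cases of the class; for further cases it may hold less often.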